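How far along its path does the saddle point of this step lie, and does the step go with the others of its class?

Let us begin at the reactant end of the path, before any bond has started to change, and write the whole step down at once: `Brc1ccc(-[n:1]2[n:4][n:7][c:3](-c3ccccc3)[n:6]2)cc1>>Brc1ccc([N-:1][N+:6]#[C:3]c2ccccc2)cc1.[N:4]#[N:7]`. The step drawn here, read from left to right, is a loss of dinitrogen from a 2,5-disubstituted tetrazole to a nitrile imine.

Now take the left-hand side slowly, atom by atom. The reactant, `Brc1ccc(-[n:1]2[n:4][n:7][c:3](-c3ccccc3)[n:6]2)cc1`, holds one five-membered ring made of four nitrogen atoms and one carbon atom. Walk round that ring and you meet N1, then N4, then N7, then C3, then N6, and from N6 you come back to N1. Two of these ring atoms carry a group. N1 bears a phenyl ring with a bromine atom at the position opposite the point of attachment, and C3 bears a plain phenyl ring. N4, N7 and N6 bear nothing beyond their ring bonds.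

Next, compare that with the right-hand side. One product is dinitrogen, `[N:4]#[N:7]`, and its two atoms are N4 and N7, neighbours in the ring. For that pair to leave, two ring bonds must break: C3-N7 and N1-N4. These are the only two bonds that break, and no bond forms between atoms that were apart.

The other product is the open chain `Brc1ccc([N-:1][N+:6]#[C:3]c2ccccc2)cc1`. Its atoms are the three that stay behind from the ring, and they now run in a line from N1 through N6 to C3. The bromophenyl group still stands on N1, which is drawn with a formal negative charge. N6 stays bonded to N1 and is drawn with a formal positive charge. The phenyl ring still stands on C3, which is joined to N6 by a triple bond as drawn.

Look again at the two breaking bonds. One ends at C3 and the other at N1, and these are the two atoms that carry the groups. The two bonds that change in order join atoms that were already neighbours: C3-N6 in the chain and N4-N7 in the dinitrogen. Those four bonds are the ones to watch along the path from the reactant to the two products.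

A bond's progress is the share made of its change in Wiberg bond order from end to end of the path; the energies, electronic, in the gas phase, at B3LYP-D3(BJ)/def2-SVP, count from the minimum at the reactant end of the path. This step's barrier is 38.0 kcal/mol and its reaction energy +17.5 kcal/mol. The saddle point has C3-N7 at 1.79 Å (bond order 0.52) and N1-N4 at 2.22 Å (bond order 0.28). On the mean the two breaking bonds have come 69% of their way at the saddle point; the 74 steps of its class computed alike show a median of 68%, eight of ten between 67% and 71%: this step lies inside that span. These steps split at their median reaction energy, +20.4 kcal/mol: the less uphill half has its saddle points at a median of 68%, the other half at 69%: within a point of each other: in this class the two halves do not part; this step is of the less uphill half. Beside two other classes computed alike, from the most downhill on, each with its median reaction energy and the median of how far the bonds have come at its saddle points: a 1,3-dipolar cycloaddition of a nitrile ylide to an alkyne, 46 steps: -91.5 kcal/mol, 16%; a [2+2] cycloaddition of a ketene with an alkene to a cyclobutanone, 53 steps: -28.4 kcal/mol, 41%; this step's class, 74 steps: +20.4 kcal/mol, 68%. On a next step of this step's class allow for 3 points to either side of the class's median: eight of ten or more of its steps lie within that.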